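Bonds to make and break in `N[C:3](O)([C:4](=O)O)[CH2:5][OH:9]>>N[C:3](O)=[CH2:5].O=[C:4](O)[OH:9]`: C4-O9 forms, C3-C4 breaks, C5-O9 breaks, and C3-C5 rises to a double bond. What changes in this step is this: a carbon-oxygen bond forms, a carbon-carbon bond breaks, a carbon-oxygen bond breaks and a carbon-carbon single bond becomes a double bond; the class of this step holds steps that start from one molecule, taken from two public data sets and computed anew, that share one pattern of such changes with it. In the steps of one class the same bonds change and the same ones share an atom; the members have at most 10 non-hydrogen atoms.

The one starting molecule, `N[C:3](O)([CH2:5][OH:9])[C:4](=O)O`, is a three-carbon amino acid with no ring, and nothing in the drawing carries a formal charge. C3 bears an amino group, a hydroxyl group, the carboxylic acid carbon C4 and the methylene carbon C5. C4 carries a carbonyl oxygen and a hydroxyl oxygen. C5 carries two hydrogens and O9, the oxygen of its hydroxyl group. C4 and C5 are both attached to C3, so O9 and its new partner C4 lie three bonds apart as drawn. O9 is handed from C5 to C4 as a hydroxyl group. At the saddle point, C3, C4, O9 and C5 form a ring of four atoms. Two molecules come out. In `[CH2:5]=[C:3](N)O`, the new double bond joins C3 to C5, leaving C3 with its amino and hydroxyl groups and C5 as a methylene end. The other product, `O=[C:4](O)[OH:9]`, is carbonic acid: C4 now bears a carbonyl oxygen and two hydroxyl groups, one of them with O9.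

Electronic energies in the gas phase, barriers from the minimum at the reactant end of the path; both levels on geometries from B3LYP-D3(BJ)/def2-SVP. 69.4 kcal/mol at B3LYP/def2-SVP, 69.3 kcal/mol at B3LYP-D3(BJ)/def2-SVP: this step's barrier moves by -0.1 kcal/mol between the two. The 343 steps of its class computed alike show -0.1 kcal/mol in the median for that change, eight of ten between -0.8 kcal/mol and +0.4 kcal/mol: this step lies inside that span. The class's median move is small, -0.1 kcal/mol, so it is the allowance that counts; for a next step computed alike expect the barrier at B3LYP-D3(BJ)/def2-SVP within 0.7 kcal/mol of its barrier at B3LYP/def2-SVP plus the class's median: of the steps counted, eight of ten or more bear that out. For this step the sum of 69.4 kcal/mol and the median is 69.3 kcal/mol; the barrier at B3LYP-D3(BJ)/def2-SVP is 69.3 kcal/mol, 0.0 kcal/mol away, within the allowance; without the median the distance is 0.1 kcal/mol. This step is itself among the 343 steps counted.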